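On the left of `C/[C:2](C(=O)C(F)(F)F)=[S+:7]\[O-:8].CC(=O)[C:4]#[CH:6]>>CC(=O)[C:4]1=[CH:6][C@@:2](C)(C(=O)C(F)(F)F)[S:7][O:8]1` stand two small molecules. One has C2 carrying a methyl group and a trifluoroacetyl group, with a double bond from C2 to S7; S7 has a formal positive charge and is joined to O8, which has a formal negative charge. The other has a triple bond between C4 and C6: C4 carries an acetyl group, C6 one hydrogen.

Which bonds must change on the way to the right-hand side? C2-C6 forms and O8-C4 forms, and the product holds a ring of five atoms: C2, C6, C4, O8 and S7. C2-S7 drops to a single bond. C6-C4, a triple bond on the left, is a double bond on the right.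

The step drawn here, read from left to right, is a 1,3-dipolar cycloaddition of a sulfine (a thiocarbonyl oxide) to an alkyne. This sulfine has two forms, and this step starts from the one with the larger group on carbon across from the oxygen; its barrier and reaction energy count from that form alone.

Where does the geometry come from? The saddle point and the minima on both sides were optimised at B3LYP-D3(BJ)/def2-SVP, and at that saddle point the reacting atoms form a ring of five atoms. Every other level below is a single point on those geometries.

How high is this saddle point, and how far does the number differ from level to level? Unless something else is named, barriers are counted from the separated molecules and given in electronic energy, in the gas phase, at B3LYP-D3(BJ)/def2-SVP.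

What does each change of level do to the barrier? Start with the dispersion term of the geometry's own level: at B3LYP-D3(BJ)/def2-SVP, in electronic energy, the D3(BJ) dispersion term lowers the barrier, counted from the separated molecules, by 8.5 kcal/mol. For a change of functional on the same basis set, in electronic energy in the gas phase, the change from B3LYP-D3(BJ)/def2-SVP to ωB97X-D/def2-SVP//B3LYP-D3(BJ)/def2-SVP raises the barrier, counted from the separated molecules, by 5.4 kcal/mol. With the basis set changed as well, in electronic energy in the gas phase, the change from B3LYP-D3(BJ)/def2-SVP to ωB97X-D/6-311+G(d,p)//B3LYP-D3(BJ)/def2-SVP raises the barrier, counted from the separated molecules, by 8.0 kcal/mol. Keeping that basis set and changing the functional once again, in electronic energy in the gas phase, the change from B3LYP-D3(BJ)/def2-SVP to M06-2X/6-311+G(d,p)//B3LYP-D3(BJ)/def2-SVP raises the barrier, counted from the separated molecules, by 5.6 kcal/mol. The remaining level brings another functional and another basis set, and in electronic energy in the gas phase, the change from B3LYP-D3(BJ)/def2-SVP to PBE0-D3(BJ)/def2-TZVP//B3LYP-D3(BJ)/def2-SVP raises the barrier, counted from the separated molecules, by 6.9 kcal/mol.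

What, then, are the barriers themselves, in the same order? The optimised saddle point has a barrier that comes to 11.5 kcal/mol above the separated molecules, in electronic energy at B3LYP-D3(BJ)/def2-SVP in the gas phase. Leaving out the dispersion term, the calculation gives a barrier that comes to 20.0 kcal/mol above the separated molecules, in electronic energy at B3LYP/def2-SVP//B3LYP-D3(BJ)/def2-SVP in the gas phase. Next in line comes a barrier that comes to 16.9 kcal/mol above the separated molecules, in electronic energy at ωB97X-D/def2-SVP//B3LYP-D3(BJ)/def2-SVP in the gas phase. After it stands a barrier that comes to 19.5 kcal/mol above the separated molecules, in electronic energy at ωB97X-D/6-311+G(d,p)//B3LYP-D3(BJ)/def2-SVP in the gas phase. Then comes a barrier that comes to 17.1 kcal/mol above the separated molecules, in electronic energy at M06-2X/6-311+G(d,p)//B3LYP-D3(BJ)/def2-SVP in the gas phase. The last of the six is a barrier that comes to 18.4 kcal/mol above the separated molecules, in electronic energy at PBE0-D3(BJ)/def2-TZVP//B3LYP-D3(BJ)/def2-SVP in the gas phase.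

And what separates the two ends of the step, the starting molecules and the ring? For the geometry's own level, the computed value is a reaction energy of -63.6 kcal/mol between the separate, relaxed molecules of the two sides, in electronic energy at B3LYP-D3(BJ)/def2-SVP in the gas phase. Leaving out the dispersion term, there is a reaction energy of -55.9 kcal/mol between the separate, relaxed molecules of the two sides, in electronic energy at B3LYP/def2-SVP//B3LYP-D3(BJ)/def2-SVP in the gas phase. Next in line comes a reaction energy of -68.5 kcal/mol between the separate, relaxed molecules of the two sides, in electronic energy at ωB97X-D/def2-SVP//B3LYP-D3(BJ)/def2-SVP in the gas phase. After it stands a reaction energy of -60.3 kcal/mol between the separate, relaxed molecules of the two sides, in electronic energy at ωB97X-D/6-311+G(d,p)//B3LYP-D3(BJ)/def2-SVP in the gas phase. Then comes a reaction energy of -63.5 kcal/mol between the separate, relaxed molecules of the two sides, in electronic energy at M06-2X/6-311+G(d,p)//B3LYP-D3(BJ)/def2-SVP in the gas phase. The last of the six is a reaction energy of -54.3 kcal/mol between the separate, relaxed molecules of the two sides, in electronic energy at PBE0-D3(BJ)/def2-TZVP//B3LYP-D3(BJ)/def2-SVP in the gas phase. Outside that comparison, for steps of this kind the more reliable ωB97M-V/def2-TZVP puts the reaction energy about 7 kcal/mol higher than ωB97X-D/6-311+G(d,p) does, which would make it about -53 kcal/mol for this step. ωB97M-V/def2-TZVP also gives this step a barrier of 22.2 kcal/mol.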